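`C[CH:3]=[C:1]=O.COC(OC)[CH:7]=[O:4]>>COC(OC)[C@@H:7]1[C@H:3](C)[C:1](=O)[O:4]1`

`O=[C:1]=[CH:3]F.COC(OC)[CH:7]=[O:4]>>COC(OC)[C@H:7]1[C@@H:3](F)[C:1](=O)[O:4]1`

The two reactions shown share their class: either one, taken from left to right as drawn, is a [2+2] cycloaddition of a ketene with a carbonyl compound to a beta-lactone.

One change separates the two drawings: the group on C3 is a methyl group in the methyl member and a fluorine atom in the fluoro member. Left-hand side of each: two separate molecules. One is a ketene, with C3 double-bonded to C1. The other is an aldehyde, with C7 double-bonded to O4, and its C7 carries a carbon bearing two methoxy groups. Right-hand side of each: one molecule, a beta-lactone with a four-membered ring. The ring runs C1, C3, C7, O4 and back to C1. Bonds present only on the right, the same pair in both members: C3-C7 forms and C1-O4 forms. No bond breaks outright. What goes is one bond's worth of each double bond: C3-C1 drops to a single bond, and C7-O4 drops to a single bond. Where the changed group sits: directly on C3, an atom whose bonds change, on both sides. On the left, C3 is the end carbon of the ketene, next to C1. On the right, C3 is a ring carbon bonded to both C1 and C7, and O4 stands across the ring from it.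

Lower means more negative or less positive, and a lower member is named only where the two differ by more than 1.0 kcal/mol; what is compared throughout is the electronic reaction energy in the gas phase; the four numbers rest on the structures optimised at B3LYP-D3(BJ)/def2-SVP; both reaction energies are defined alike: the difference between the separate, relaxed molecules of the two sides, with the left-hand side subtracted.

At M06-2X/def2-TZVP the methyl member shows a reaction energy of -36.0 kcal/mol, the fluoro member one of -46.2 kcal/mol; the difference comes to 10.2 kcal/mol, and the lower value belongs to the fluoro member.

For the reaction energy at ωB97M-V/def2-TZVP the calculation returns -37.9 kcal/mol for the methyl member and -47.4 kcal/mol for the fluoro member: the fluoro member is lower in reaction energy by 9.5 kcal/mol.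

On paper, the fluoro member's reaction forwards and the methyl member's backwards add up to an exchange, whose energy is the fluoro member's reaction energy less the methyl member's.

The methyl member's reaction energy shifts by -1.9 kcal/mol between M06-2X/def2-TZVP and ωB97M-V/def2-TZVP; the fluoro member's shifts by -1.2 kcal/mol; that takes the difference from -10.2 kcal/mol to -9.5 kcal/mol: a change of 0.7 kcal/mol.

For 461 pairs from 357 reactions of the class, by size, reaction energies shift by 1.6 kcal/mol in the median and differences change by 0.3 kcal/mol; eight in ten differences change by no more than 0.5 kcal/mol; a lower member can be named at M06-2X/def2-TZVP in 388 pairs: at ωB97M-V/def2-TZVP the same member is lower in 384, the other in none, and the call is too close in 4; that count includes this pair.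

For a pair of the class that was not counted, carry the difference at M06-2X/def2-TZVP over unchanged; eight times out of ten the difference at ωB97M-V/def2-TZVP lies within 0.5 kcal/mol of that; in 384 of the 388 ranked pairs the lower member stays the same; for a single reaction energy the median shift is 1.6 kcal/mol, two times the difference's 0.3 kcal/mol or more; the 0.5 kcal/mol reflects how the differences scatter, not how accurate either level is.

For this pair the rule is off by 0.7 kcal/mol, a miss outside the 0.5 kcal/mol that covers eight pairs in ten; and the fluoro member keeps the lower reaction energy from M06-2X/def2-TZVP to ωB97M-V/def2-TZVP.

How often such an estimate holds was counted on some computed cases of the class; for further cases it may hold less often.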